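`C[N:9]([CH:8]=[O:2])[SiH:7](C)C>>C/[N:9]=[CH:8]/[O:2][SiH:7](C)C`

`COC[C:8](=[O:2])[N:9](C)[SiH:7](C)C>>COC/[C:8]([O:2][SiH:7](C)C)=[N:9]\C`

The two reactions drawn here belong to one class: read from left to right, each is a 1,3-shift of a silyl group from nitrogen to oxygen.

Both reactions share one reacting core: a silicon atom, Si7, bearing two methyl groups and one hydrogen atom, is bonded to the amide nitrogen N9, and N9 is bonded to the carbonyl carbon C8, whose oxygen is O2. N9 also carries a methyl group in each reactant. Each reactant is an amide silylated at nitrogen: a formamide in the hydrogen member, a methoxyacetamide in the methoxymethyl member. In each reaction the Si7-O2 bond forms and the Si7-N9 bond breaks, in the same step. N9-C8 rises to a double bond and C8-O2 drops to a single bond. The one group that differs stands on C8: the hydrogen member has a hydrogen atom there, the methoxymethyl member a methoxymethyl group, whose methylene carbon is bonded to C8. C8 itself neither gains nor loses a bond partner; it is the atom next to both N9 and O2, each of which loses or gains a bond to Si7. The products are silyl imidates: C8 is double-bonded to N9, which keeps its methyl group, and single-bonded to O2, which bears the dimethylsilyl group.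

Electronic energy and the level B3LYP-D3(BJ)/def2-SVP hold for every barrier here; no structure is optimised anew in the solvent model: the geometries are the gas-phase ones; gaps of 1.0 kcal/mol or less are left uncalled; the zero of both barriers is the reactant at its lowest located minimum.

In the gas phase the calculation gives 20.0 kcal/mol for the hydrogen member and 17.2 kcal/mol for the methoxymethyl member; the methoxymethyl member's is the lower by 2.8 kcal/mol.

The hydrogen member comes to a barrier of 19.9 kcal/mol in a conductor-like polarizable continuum model of toluene, the methoxymethyl member to one of 17.4 kcal/mol; between the two lies a gap of 2.5 kcal/mol, the methoxymethyl member being the lower.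

The hydrogen member's barrier moves by -0.1 kcal/mol from the gas phase to the conductor-like model of toluene, the methoxymethyl member's by +0.2 kcal/mol; the gap, the methoxymethyl member's barrier less the hydrogen member's, goes from -2.8 kcal/mol to -2.5 kcal/mol: a move of 0.3 kcal/mol.

Over 244 counted pairs, made of 171 reactions of this class, by size, the median move is 0.4 kcal/mol for a barrier and 0.1 kcal/mol for a gap, and eight gaps of ten move by 0.3 kcal/mol or less; 162 of the pairs have a gap that is called in the gas phase: in the conductor-like model of toluene the order is kept in 155 of these, turned round in none and too close to call in 7; this pair is among those counted.

If a further pair of this class is in question, the gap in the gas phase stands for the gap in the conductor-like model of toluene, give or take 0.3 kcal/mol in eight cases of ten; a single barrier is another matter: its median move, 0.4 kcal/mol, is at least twice the gap's, 0.1 kcal/mol; the 0.3 kcal/mol comes from the spread of the gaps' moves and holds nothing of the error of the continuum model.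

The gap of this pair moves by 0.3 kcal/mol, which lies within the 0.3 kcal/mol of eight in ten; the methoxymethyl member has the lower barrier in the gas phase and in the conductor-like model of toluene alike: the order holds.

How often such an estimate holds was counted on some computed cases of the class; for further cases it may hold less often.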